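Read the two reactions as drawn. In the hydrogen member, `O[CH:2]=[O:5].C/[CH:7]=[CH:9]\N>>C[C@H:7]1[C@@H:2](O)[O:5][C@H:9]1N`, the acid `O=CO` meets the enamine `C/C=C\N`. In the methyl member, `O[CH:2]=[O:5].C/[CH:7]=[C:9](/C)N>>C[CH:7]1[CH:2](O)[O:5][C:9]1(C)N`, the acid is unchanged and the enamine is `C/[CH:7]=[C:9](/C)N`. C2 carries a hydroxyl group and is doubly bonded to O5. C7 carries a methyl group in both members. C9 carries the amino group in both members, and beside it either a hydrogen atom or a methyl group.

Which bonds have to change? C7-C2 forms and C9-O5 forms, and the product is a ring of four atoms, three carbons and one oxygen. C9-C7 drops to a single bond, and C2-O5 drops to a single bond as well.

Where does the varied group sit? It sits on C9 itself, an atom that takes up a new bond to O5. It is one atom away from C7 and is not attached to the acid.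

What does this one exchange do to the barrier, to the two new bonds at the transition state, and to the energy at the end of the step? To begin with the convention, energies are given in electronic energy at ωB97M-V/def2-TZVP//B3LYP-D3(BJ)/def2-SVP in the gas phase, unless something else is named, and a barrier is counted from the complex of the two partners. In the calculation, going from the hydrogen member to the methyl member lowers the barrier in electronic energy above the complex of the two partners at ωB97M-V/def2-TZVP//B3LYP-D3(BJ)/def2-SVP in the gas phase by 4.6 kcal/mol, from 39.7 kcal/mol to 35.1 kcal/mol.

The methyl group stands on C9. The bond to ask about next is C9-O5. For what is said on bond change, bond orders are Wiberg bond orders in the IAO basis, at B3LYP-D3(BJ)/def2-SVP. On this bond, the two members are about the same in the C9-O5 distance and the share of its change in bond order that C9-O5 has made, all at the transition state.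

How does the other new bond, at the neighbouring carbon C7, look in each member? In the optimised structures, C7-C2 at the transition state of the hydrogen member, 1.72 Å, is longer than that bond at the transition state of the methyl member, 1.68 Å. By bond order, C7-C2 has made 72% of its change in bond order at the transition state of the hydrogen member, whereas C7-C2 has made 77% of its change in bond order at the transition state of the methyl member.

Which of the two new bonds has come further within each member? C7-C2 is further along than C9-O5 at the transition state of the hydrogen member. Likewise, at the transition state of the methyl member, C9-O5 is less advanced than C7-C2.

Where along the path does the saddle point lie? As computed, the transition state is central in both members.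

Where does the step end? At the product side, the reaction energy in electronic energy between the minima at the two ends of the path at ωB97M-V/def2-TZVP//B3LYP-D3(BJ)/def2-SVP in the gas phase for the hydrogen member, 5.7 kcal/mol, and that for the methyl member, 4.9 kcal/mol, are about the same.

How do the two barriers look at the level of the geometries themselves? The hydrogen member has a barrier of 42.1 kcal/mol in electronic energy above the complex of the two partners at B3LYP-D3(BJ)/def2-SVP in the gas phase for the hydrogen member. The methyl member has a barrier of 37.9 kcal/mol in electronic energy above the complex of the two partners at B3LYP-D3(BJ)/def2-SVP in the gas phase for the methyl member.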